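For the step `[c:6]1(Br)[cH:5][c:7](ccc1)NC1=C/C(C(=O)N=C1Nc1cc(Br)ccc1)=N/Nc1sc(C(C)=O)c(n1)C.[CH3:3]>>n1c(N/N=C2\C(=O)N=C(C(=C2)N[C:7]2[C@@H:5]([CH3:3])[C:6](=CC=C2)Br)Nc2cccc(Br)c2)sc(c1C)C(=O)C`, how high is the barrier and how long is the C5-C3 bond at the saddle point?

The forecaster could see the structures and the bonds that change; it could not see any number of the calculation. What happens here is an addition of a small carbon radical to a ring carbon of a six-membered aromatic ring. C3 is the carbon of the methyl radical. C5 is a ring carbon bearing hydrogen, and it lies between C7 and C6. C7 carries the nitrogen and C6 carries the bromine. C5-C3 forms, and in the drawn product C7-C5 and C6-C5 are single bonds.

The forecaster reasoned that C5 would become a tetrahedral ring carbon. It reasoned that the spin would spread over the remaining ring carbons. The forecaster expected an exothermic step that would still have to pay for disturbing the ring. It argued that polar effects should be weak for a small, nearly neutral radical. The forecaster reasoned that the lone pair of the nitrogen on C7 would stabilise the developing spin at C7. It thought that conjugation to the heterocycle would weaken that donation a little. The bromine on C6 should offer slight spin stabilisation, and it should also suit a mildly nucleophilic radical by withdrawing some electron density. The forecaster expected a minor penalty from the two flanking groups. It thought that long-range attraction to the large substrate might lower the transition state slightly. The forecaster concluded that the barrier should lie slightly below that of an unsubstituted ring. It expected an early transition state, and it expected the forming C5-C3 bond to remain long there.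

For the calculation, gas-phase electronic energy is meant, counted from the separated molecules. The origin of the geometries and energies is OrbMol v2, a neural network potential.

The addition of the methyl radical at C5 comes with a barrier of 7.9 kcal/mol. The blind guess of 8.0 kcal/mol for the barrier proved 0.1 kcal/mol too high. The overall step carries a reaction energy of -18.6 kcal/mol, between the separate, relaxed molecules of the two sides. The path was followed from one starting conformer.

The ring bonds at C5 come next. The reactant ring shows C7-C5 of length 1.39 Å at the path's start and a C6-C5 distance of 1.39 Å at the reactant end of the path. The transition state shows C7-C5 measuring 1.42 Å at the saddle and a C6-C5 distance of 1.41 Å at the transition state. The product ring shows C7-C5 of length 1.51 Å in the path's last minimum and a C6-C5 distance of 1.50 Å at the product end of the path.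

The new bond answers the second part of the question. The optimised product has a C5-C3 length of 1.54 Å at the product end. The saddle point has C5-C3 at 2.19 Å at the saddle. The guess of 2.27 Å for C5-C3 came out 0.08 Å too long. The potential mimics ωB97M-V/def2-TZVPD. To match DFT on steps of this kind, the energy of the separated reactants was raised by four tenths of a kcal/mol.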